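`CC(C)(C)O/[CH:6]=[CH:7]\[CH2:9][N:5]=[N+:2]=[N-:1]`

Let us start at the left of the board. A tert-butoxy group sits on C6 through its oxygen, and C6 is joined by a double bond to C7. C7 is bonded to the methylene carbon C9, and C9 carries the azide through N5. The azide chain runs N5, N2, N1, with N1 at the free end. Here is the step as drawn: `CC(C)(C)O/[CH:6]=[CH:7]\[CH2:9][N:5]=[N+:2]=[N-:1]>>CC(C)(C)O[C@H:6]([CH:7]=[CH2:9])[N:1]=[N+:2]=[N-:5]`

Comparing the two sides, we see that N1-C6 forms and N5-C9 breaks. C7-C6 drops to a single bond and C9-C7 rises to a double bond. The azide now hangs on C6, next to the tert-butoxy group, and it is held there by the nitrogen that stood at the free end. C6 ends up with four different groups on it, and C9 becomes the end of a new double bond.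

The step drawn here, read from left to right, is a [3,3]-sigmatropic shift of an allylic azide (Winstein rearrangement).

That leaves several things open on the board. How high is the barrier of this step? From which structure do we count it? How far does the number move when the same structures go to another level of theory? And where does the step end in energy? We take these in turn, and we begin by fixing our convention.

The level is ωB97M-V/def2-TZVP//B3LYP-D3(BJ)/def2-SVP in the gas phase, the energies are given in electronic energy and a barrier is counted from the reactant at its lowest located minimum, unless something else is named.

On that footing, the saddle point of this step stands at a 24.8 kcal/mol barrier above the reactant at its lowest located minimum, in electronic energy at ωB97M-V/def2-TZVP//B3LYP-D3(BJ)/def2-SVP in the gas phase.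

Now the starting point of the count. The step begins from a single molecule, and its zero is a minimum of that molecule. The path itself offers a starting point of its own, and from there the same saddle point carries a 24.8 kcal/mol barrier above the minimum at the reactant end of the path, in electronic energy at ωB97M-V/def2-TZVP//B3LYP-D3(BJ)/def2-SVP in the gas phase.

Next we turn to the level of theory, and we hold the structures still while we change it. What does each level make of them?

Keeping the structures of the saddle point and of the minima on both sides as B3LYP-D3(BJ)/def2-SVP gave them, the barrier in electronic energy above the reactant at its lowest located minimum in the gas phase is 22.5 kcal/mol at B3LYP-D3(BJ)/def2-SVP, 26.4 kcal/mol at PBE0-D3(BJ)/def2-SVP, 25.9 kcal/mol at ωB97X-D/6-311+G(d,p) and 24.8 kcal/mol at ωB97M-V/def2-TZVP.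

Each of these can also be set against the level that supplied the geometries. In the first comparison, from B3LYP-D3(BJ)/def2-SVP to PBE0-D3(BJ)/def2-SVP//B3LYP-D3(BJ)/def2-SVP the barrier, counted from the reactant at its lowest located minimum, rises by 3.9 kcal/mol; both barriers are in electronic energy in the gas phase. In the second, from B3LYP-D3(BJ)/def2-SVP to ωB97X-D/6-311+G(d,p)//B3LYP-D3(BJ)/def2-SVP the barrier, counted from the reactant at its lowest located minimum, rises by 3.4 kcal/mol; both barriers are in electronic energy in the gas phase.

Where does the step lead?

The path ends with a reaction energy that comes to 2.4 kcal/mol between the minima at the two ends of the path, in electronic energy at B3LYP-D3(BJ)/def2-SVP in the gas phase.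

We also have a reaction energy that comes to 0.4 kcal/mol between the minima at the two ends of the path, in electronic energy at ωB97M-V/def2-TZVP//B3LYP-D3(BJ)/def2-SVP in the gas phase.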